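The forecaster had before it the two drawn structures, the bonds that change, and the method to be used; it had no computed number of any kind. The reactant `[CH:7]#[C:9][C@H:3]1[NH:5][C@H:2]1C#N` is a three-membered ring made of C2, C3 and N5. C2 carries the cyano group, and C3 carries the ethynyl group, in which C9 is joined to C3 and C7 is the terminal carbon. The product `N#C[C@H:2]1[CH:7]=[C:9]=[CH:3][NH:5]1` is a five-membered ring that runs through C2, C7, C9, C3 and N5. To get from one drawing to the other, C3-C2 breaks and C7-C2 forms, so C2 moves from one end of the three-carbon unit to the other while it stays bonded to N5. With labels the step reads `N#C[C@@H:2]1[NH:5][C@@H:3]1[C:9]#[CH:7]>>N#C[C@H:2]1[CH:7]=[C:9]=[CH:3][NH:5]1`.

The forecaster reasoned that the lone pair on N5 could feed electrons toward C3 as the ring bond opens. It thought that the cyano group would steady whatever character develops on C2 during the cleavage. Against these aids the forecaster reasoned that attack at C7 would force the ethynyl group to bend, and that the cumulated double bonds enclosed in a small ring would be costly. From this balance it expected a high barrier. The forecaster argued that C2 would have to swing through a wide arc to reach C7, so that the new bond should still be long at the saddle point. It expected the old bond to be well stretched there as well. The forecaster pictured bond breaking and bond making as roughly balanced, and it concluded that the transition state would be central.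

The geometry comes before the energy. At the saddle point the reacting atoms C2, C3, C9 and C7 form a ring of four atoms, and the optimised structure has C7-C2 at 2.12 Å at the transition state. On that distance, the forecast of 2.15 Å for C7-C2 was 0.03 Å too long, which counts as a hit. The bond that is given up starts from C3-C2 at 1.51 Å at the reactant end of the path, and the saddle point shows C3-C2 at 1.94 Å at the transition state. The forecast of 2.10 Å for C3-C2 was 0.16 Å too long.

The height of the saddle point is the next question. As a convention for what comes now, energies are given in electronic energy at M06-2X/def2-TZVP//B3LYP-D3(BJ)/def2-SVP in the gas phase, unless something else is named, and a barrier is counted from the minimum at the reactant end of the path. The change of functional on fixed structures can be read in one line: keeping the structures of the saddle point and of the minima on both sides as B3LYP-D3(BJ)/def2-SVP gave them, the barrier in electronic energy above the minimum at the reactant end of the path in the gas phase is 75.9 kcal/mol at B3LYP-D3(BJ)/def2-SVP, 77.5 kcal/mol at ωB97M-V/def2-TZVP and 78.4 kcal/mol at M06-2X/def2-TZVP. For the climb itself, the blind forecast of 40.0 kcal/mol for the barrier in electronic energy above the minimum at the reactant end of the path at M06-2X/def2-TZVP//B3LYP-D3(BJ)/def2-SVP in the gas phase was 38.4 kcal/mol too low.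

What remains is where on the path the saddle point lies. In what is said of this, by bond order is meant the Wiberg bond order in the IAO basis, by charge the IAO charge, at B3LYP-D3(BJ)/def2-SVP. For the new bond, C7-C2 has covered 33% of the way to its product bond order at the transition state, whereas for the ring bond C3-C2 has covered 70% of the way to its product bond order. By this measure bond breaking runs ahead of bond making, so the two are less balanced than the forecaster pictured. In the calculation the two forming and breaking bonds have made 52% of their change in bond order on average. Regarding the position, the blind forecast that the transition state would be central holds: the transition state is central.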